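The forecaster could see the drawn structures, the list of bonds that change, the level and the medium; it could see no energy, no length and no bond order from the calculation. The reactant is `C=[CH:7]/[CH:6]=[CH:1]\[CH3:9]`, a chain of five carbon atoms with two double bonds and a methyl end. The products are `C=[C:7]=[CH:6][CH:1]=[CH2:9]` and `[H][H]`. Read off the drawing, C7 bears the hydrogen H7 and is also the inner carbon of the terminal double bond. C9 is the methyl carbon and bears H9. Between them lie C6 and C1, joined by a double bond in the reactant. C7-H7 breaks, C9-H9 breaks, and H7-H9 forms. Along the carbon chain, C6-C1 drops to a single bond, C9-C1 rises to a double bond, and C6-C7 rises to a double bond. In the product C7 therefore carries two double bonds, one to the terminal methylene group and one to C6. The reacting atoms C7, C6, C1, C9, H9 and H7 close a ring of six atoms at the transition state.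

From these structures the forecaster reasoned toward a barrier and a geometry. It reasoned that the loss of dihydrogen through a ring would require both bonds from carbon to hydrogen to be largely broken while the bond between the two hydrogen atoms would be only partly made. Such a step was expected to be costly in itself. The forecaster argued that no special gain on the product side would ease it. The forecaster also judged the reaction to be strongly uphill, since a conjugated diene would be traded for a cumulated pair of double bonds and dihydrogen. With so much energy to be paid, the transition state should look like the products. The bonds from carbon to hydrogen would then be stretched well beyond their normal length, and the distance between H7 and H9 should already lie close to that of free dihydrogen. The forecaster thought that the hydrogen on the vinylic carbon C7 would be bound more tightly than the one on the methyl carbon, and it reasoned that the stretch of C7-H7 should be set accordingly. On all these grounds a very high barrier was expected.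

The geometry comes before the energy. The optimised structures have H7-H9 measuring 0.91 Å at the transition state and H7-H9 measuring 0.76 Å at the product end of the path. The blind forecast of 0.93 Å for H7-H9 at the transition state came out 0.02 Å too long, which counts as a hit. The bond at the vinylic carbon has C7-H7 measuring 1.10 Å at the reactant end of the path and C7-H7 measuring 1.59 Å at the transition state. For this bond, the forecast of 1.48 Å for C7-H7 came out 0.11 Å too short, which counts as a hit. The methyl side has C9-H9 measuring 1.10 Å at the reactant end of the path and C9-H9 measuring 1.72 Å at the transition state. Set side by side, C7-H7 at the transition state, 1.59 Å, is shorter than C9-H9, 1.72 Å.

How far each bond has changed is the next question, and it needs a convention: by bond order is meant the Wiberg bond order in the IAO basis, by charge the IAO charge, at B3LYP-D3(BJ)/def2-SVP. At the saddle point, H7-H9 stands at 61% of its change in bond order at the transition state. For the two breaking bonds, C9-H9 stands at 71% of its change in bond order, and C7-H7 stands at 67% of its change in bond order. The carbon chain shows a bond order of 1.55 for C9-C1, a bond order of 1.37 for C6-C1 and a bond order of 1.51 for C6-C7. The calculation also assigns a synchronicity of 0.96 at the transition state, and the path has a single stage. Over the ring as a whole, on average the three forming and breaking bonds stand at 66% of their change in bond order at the transition state. As to where the saddle point lies, the blind forecast that the transition state would be late holds: the saddle point is late.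

The energy remains. Throughout, the level is M06-2X/def2-TZVP//B3LYP-D3(BJ)/def2-SVP in the gas phase and the energies are given in electronic energy, unless something else is named; a barrier is counted from the minimum at the reactant end of the path. Between reactant and products the calculation finds a 48.2 kcal/mol reaction energy in electronic energy between the minima at the two ends of the path at M06-2X/def2-TZVP//B3LYP-D3(BJ)/def2-SVP in the gas phase. The climb to the saddle point comes out as a 76.6 kcal/mol barrier in electronic energy above the minimum at the reactant end of the path at M06-2X/def2-TZVP//B3LYP-D3(BJ)/def2-SVP in the gas phase. Concerning that height, the blind forecast of 76.0 kcal/mol for the barrier in electronic energy above the minimum at the reactant end of the path at M06-2X/def2-TZVP//B3LYP-D3(BJ)/def2-SVP in the gas phase came out 0.6 kcal/mol too low, which counts as a hit.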